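Before asking for any number, read the two structures as drawn: `C[Si:3](C)(C)[O:8]/[CH:6]=[CH:7]\[CH:9]=[N:1]\C(F)F` and `C[Si:3](C)(C)[O:8]/[CH:6]=[CH:7]\[CH:9]=[N:1]\c1ccco1`. Each is an open chain. A silicon bearing three methyl groups sits on O8, O8 sits on C6, C6 is double-bonded to C7, C7 is joined to C9, and C9 is double-bonded to N1. The first structure carries a difluoromethyl group on N1, the second a 2-furyl group, and nothing else differs. Silicon has to move along the chain from one end to the other: N1-Si3 forms and O8-Si3 breaks, while C6-O8 and C7-C9 rise to double bonds and C6-C7 and N1-C9 drop to single bonds. So the varied group stands directly on an atom that gains a bond.

What could be said about the barrier from the drawings alone? The forecaster reasoned that the barrier should depend on how available the lone pair of N1 is. Two fluorines one carbon away would pull density out of that nitrogen and would make its approach to silicon costlier. The forecaster judged that the 2-furyl group would act much more weakly on that lone pair and that it could stabilise the partly charged transition state by delocalisation. The forecaster concluded that the 2-furyl member would have the lower barrier and that a clear gap would separate the two.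

Barriers are counted from the minimum at the reactant end of the path; unless something else is named they are given in electronic energy, in the gas phase, at ωB97M-V/def2-TZVP//B3LYP-D3(BJ)/def2-SVP. On the order of the two members, the blind forecast that the 2-furyl member would have the lower barrier does not hold: the barrier in electronic energy above the minimum at the reactant end of the path at ωB97M-V/def2-TZVP//B3LYP-D3(BJ)/def2-SVP in the gas phase for the 2-furyl member, 14.3 kcal/mol, is higher than that for the difluoromethyl member, 12.3 kcal/mol. The blind forecast of 3.0 kcal/mol for the gap by which the 2-furyl member would lie below the other, both barriers taken in electronic energy above the minimum at the reactant end of the path at ωB97M-V/def2-TZVP//B3LYP-D3(BJ)/def2-SVP in the gas phase, came out 5.0 kcal/mol too large. Set side by side in the calculation, the barrier in electronic energy above the minimum at the reactant end of the path at ωB97M-V/def2-TZVP//B3LYP-D3(BJ)/def2-SVP in the gas phase of the 2-furyl member lies 2.0 kcal/mol above that of the difluoromethyl member.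

An energy gap alone says nothing about the structures at the saddle points. The varied group sits on N1. The bond to ask about next is N1-Si3. How long is it in each optimised transition state? N1-Si3 at the transition state of the 2-furyl member, 2.09 Å, is longer than that bond at the transition state of the difluoromethyl member, 2.02 Å.

Does anything else at silicon differ, and how far have the bonds come? That question needs a definition: bond orders are Wiberg bond orders in the IAO basis, at B3LYP-D3(BJ)/def2-SVP. Turning to the rest of the saddle point, the two members are about the same in the O8-Si3 distance, the mean share of their change in bond order that the two forming and breaking bonds have made and the synchronicity, all at the transition state. Which bond has come further within the difluoromethyl member? At the transition state of the difluoromethyl member, N1-Si3 is further along than O8-Si3. And where on the path do the saddle points stand? The transition state is central in both members.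

Where does the step end? In the calculation, the reaction energy in electronic energy between the minima at the two ends of the path at ωB97M-V/def2-TZVP//B3LYP-D3(BJ)/def2-SVP in the gas phase for the 2-furyl member, 4.4 kcal/mol, is higher than that for the difluoromethyl member, 2.7 kcal/mol.

Can the barriers be checked against a second energy? The difluoromethyl member comes to a 12.7 kcal/mol barrier in electronic energy above the minimum at the reactant end of the path at B3LYP-D3(BJ)/def2-SVP in the gas phase for the difluoromethyl member. The 2-furyl member comes to a 15.1 kcal/mol barrier in electronic energy above the minimum at the reactant end of the path at B3LYP-D3(BJ)/def2-SVP in the gas phase for the 2-furyl member.

Does the N1-Si3 distance at the transition state go along with the barrier?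

In this pair the lower barrier in electronic energy above the minimum at the reactant end of the path at ωB97M-V/def2-TZVP//B3LYP-D3(BJ)/def2-SVP in the gas phase goes with the shorter N1-Si3 distance at the transition state.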